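`C=[C:7]1[O:8][C:4](=O)[C@@:2]1(C)C(OC)OC`

Let us start with the drawing. C2 carries a methyl group and a dimethoxymethyl group, and it is bonded to C7 and C4 in a four-membered ring. C7 bears an exocyclic methylene and is bonded to O8, and O8 is bonded to the carbonyl carbon C4. We write the step out as `C=[C:7]1[O:8][C:4](=O)[C@@:2]1(C)C(OC)OC>>C=[C:7]=[O:8].COC(OC)[C:2](C)=[C:4]=O`.

As drawn, from left to right, this step is a [2+2] cycloreversion of a 4-alkylidene beta-lactone to two ketenes.

C2-C7 breaks and C4-O8 breaks. C2-C4 rises to a double bond, and O8-C7 rises to a double bond.

What should we expect from the structures alone? The forecaster expected C2-C7 to stretch first at the quaternary C2. It reasoned that C7 would spread incipient charge over an oxygen-supported fragment. It thought the lone pair on the lactone oxygen would delocalize into the carbonyl and make C4-O8 the stronger bond. The forecaster concluded that C4-O8 should break later in a single concerted stage with no intermediate. The forecaster judged that bond breaking and bond formation should balance, so the transition state should sit central on the path. The forecaster reasoned that two strong bonds would have to give way and that opening the ring would pay for only part of this.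

Now we turn to the calculation and agree on our terms: unless something else is named, an energy here is an electronic energy at B3LYP-D3(BJ)/def2-SVP in the gas phase, and a barrier is counted from the minimum at the reactant end of the path. For the bonds, the bond orders are of Wiberg's kind, in the IAO basis.

We watch C4-O8 and C2-C7 in the calculation: at 25% of the stretch of the path in which the bonds change the electronic energy at B3LYP-D3(BJ)/def2-SVP in the gas phase is 33.8 kcal/mol above the minimum at the reactant end of the path, with C2-C7 at 1.54 Å (bond order 0.89), C4-O8 at 1.79 Å (0.59).

Do C2-C7 and C4-O8 change together or one after the other? The blind forecast that C2-C7 would change before C4-O8 along the path does not hold: along the path C2-C7 lags behind C4-O8. Taking the ring oxygen's bond, C4-O8 is half changed at 31% of the stretch of the path in which the bonds change. For the other breaking bond, C2-C7 is half changed at 67% of that stretch.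

Where does the transition state lie? The transition state lies at 58% of that stretch. At the transition state, C4-O8 is further along than C2-C7. The blind forecast that the transition state would be central holds: the two breaking bonds have made 60% of their change in bond order at the transition state, on average: by that measure (under 40% early, over 60% late) it is central; where it lies on the way, in per cent of the stretch, is another measure.

How high is that point? The climb comes out as a 49.9 kcal/mol barrier in electronic energy above the minimum at the reactant end of the path at ωB97M-V/def2-TZVP//B3LYP-D3(BJ)/def2-SVP in the gas phase. The path's own energies give a 48.5 kcal/mol barrier in electronic energy above the minimum at the reactant end of the path at B3LYP-D3(BJ)/def2-SVP in the gas phase. The blind forecast of 42.0 kcal/mol for the barrier in electronic energy above the minimum at the reactant end of the path at B3LYP-D3(BJ)/def2-SVP in the gas phase came out 6.5 kcal/mol too low.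

As for the profile as a whole, the blind forecast that the path would run in one stage holds: the path runs in one stage.

We return to C2-C7 and C4-O8 at our next stop on the path: at 99% of the stretch of the path in which the bonds change the electronic energy at B3LYP-D3(BJ)/def2-SVP in the gas phase is 35.1 kcal/mol above the minimum at the reactant end of the path, with C2-C7 at 2.46 Å (bond order 0.09), C4-O8 at 2.78 Å (0.02).

At 99% of that stretch the path is not yet at its end: the energy there lies 11.4 kcal/mol above the minimum at the product end of the path. The calculation reports a reaction energy in electronic energy between the minima at the two ends of the path at B3LYP-D3(BJ)/def2-SVP in the gas phase that comes to 23.7 kcal/mol.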